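An amino group has to change carbons: that, the forecaster thought, is the whole move in `N[C:2](N)=[N:8][CH2:7][NH2:5]>>N[C:2](N)([N:8]=[CH2:7])[NH2:5]`. I start from the same drawing. In `[NH2:5][CH2:7][N:8]=[C:2](N)N`, N5 sits on the methylene carbon C7. C7 is joined to N8, and N8 is double-bonded to C2, the carbon that already carries two amino groups. In `[CH2:7]=[N:8][C:2](N)(N)[NH2:5]`, N5 is on C2 and the double bond lies between N8 and C7. So C2-N5 forms. C7-N5 breaks. The atoms C2, N8, C7 and N5 close a ring of four at the transition state.

I follow the reasoning further. The forecaster pictured N5 bridging the two carbons while N8 ties them. It reasoned that a four-centre shift of this sort would be costly. It argued that N5 could reach C2 only through a badly bent arrangement while still attached to C7. It thought that the lone pair on N5 would do little for the partial bond. The forecaster reasoned that a fourth bond at C2 should destroy the sharing of electrons among the three nitrogens around that carbon, and that nothing of equal worth would come back. It judged that the new methylene imine would be poorly stabilised. From all this the forecaster concluded that the transition state should be late, looking like the product. It expected both changing bonds to be stretched beyond a normal single bond, with the forming one being the shorter of the two. The barrier, it guessed, would lie where four-centre rearrangements without orbital help lie.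

Now I go through the calculation, item by item. Geometry comes before energy. I ask how close N5 has come to C2. The optimised saddle point has a C2-N5 distance of 1.59 Å at the transition state, and the product end of the path shows a C2-N5 distance of 1.45 Å at the product end of the path. On this distance, the blind forecast of 1.90 Å for C2-N5 at the transition state is 0.31 Å longer than the calculated value.

Next, the bond being given up. The path starts with a C7-N5 distance of 1.48 Å at the reactant end of the path, and the saddle point carries a C7-N5 distance of 1.77 Å at the transition state. The forecast of 2.00 Å for C7-N5 is 0.23 Å longer than the calculated value.

Lengths are one measure. I want bond orders as well, and I fix the terms: by bond order is meant the Wiberg bond order in the IAO basis, by charge the IAO charge, at B3LYP-D3(BJ)/def2-SVP. For the new bond I find a bond order of 0.79 for C2-N5 at the transition state, and for the old one a bond order of 0.63 for C7-N5. Put as progress, C2-N5 stands at 79% of its change in bond order, while C7-N5 stands at 36% of its change in bond order. Over both, the two forming and breaking bonds have made 58% of their change in bond order on average. Where does that place the saddle point on the path? The blind forecast that the transition state would be late does not hold: this is a central transition state.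

I check the motion across the top. The structure has a single imaginary frequency of 554i cm-1. Within that mode, C7-N5 makes up 95% of the stretching of the two forming and breaking bonds in the imaginary mode.

Only the height is left. A convention before any energy: what follows is electronic energy at ωB97M-V/def2-TZVP on geometries from B3LYP-D3(BJ)/def2-SVP in the gas phase wherever nothing else is named, with each barrier counted from the minimum at the reactant end of the path. The end points are separated by a 13.7 kcal/mol reaction energy in electronic energy between the minima at the two ends of the path at ωB97M-V/def2-TZVP//B3LYP-D3(BJ)/def2-SVP in the gas phase. The climb itself comes out as a 67.1 kcal/mol barrier in electronic energy above the minimum at the reactant end of the path at ωB97M-V/def2-TZVP//B3LYP-D3(BJ)/def2-SVP in the gas phase. As for the height, the blind forecast of 52.0 kcal/mol for the barrier in electronic energy above the minimum at the reactant end of the path at ωB97M-V/def2-TZVP//B3LYP-D3(BJ)/def2-SVP in the gas phase lies 15.1 kcal/mol under the calculated value.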